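A benzyl group sits on one carbon of the four-membered ring of `C1=NC[C@@H]1Cc1ccccc1`, and the ring carries no other substituent. The labels in `c1ccc(C[C@@H:8]2[CH:5]=[N:7][CH2:9]2)cc1` place that group on C8, which also bears one hydrogen and is a stereocentre as drawn. C8 is bonded to C5 and to C9. C5 bears one hydrogen and is doubly bonded to N7; C9 is a methylene carbon bonded to N7, which bears no hydrogen. The step as drawn is `c1ccc(C[C@@H:8]2[CH:5]=[N:7][CH2:9]2)cc1>>c1ccc(C/[CH:8]=[CH:5]/[N:7]=[CH2:9])cc1`. The step drawn here, read from left to right, is a four-electron ring opening of a 1-azetine.

Comparing the two sides, C8-C9 breaks, so the ring opens into the chain `[CH2:9]=[N:7]/[CH:5]=[CH:8]/Cc1ccccc1`. C8-C5 rises to a double bond, drawn trans, and N7-C9 rises to a double bond, which leaves C9 as a terminal methylene end. C5-N7 drops to a single bond. Four bonds are therefore involved, and the questions are plain ones. How long is the breaking bond at the transition state? How far has each of the four bonds travelled there? Does charge gather on C8, the carbon with the benzyl group, as the ring bond stretches? How high is the climb, and where does the step end?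

The optimised reactant has C8-C9 measuring 1.56 Å at the reactant end of the path, and the saddle point has C8-C9 measuring 2.12 Å at the transition state. By bond order is meant the Wiberg bond order in the IAO basis, by charge the IAO charge, at B3LYP-D3(BJ)/def2-SVP. The transition state shows C8-C9 with a bond order of 0.59 at the transition state, and C8-C9 has made 43% of its change in bond order. What of the three bonds that keep their atoms joined? The transition state has C8-C5 with a bond order of 1.31, N7-C9 with a bond order of 1.35 and C5-N7 with a bond order of 1.60. Where does this point lie between the two ends? The transition state is central, and the path has a single stage.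

Now the charges at the two carbons of the breaking bond. The reactant has -0.13 e on C8 at the reactant end of the path and -0.13 e on C9. The saddle point has -0.17 e on C8 at the transition state and -0.12 e on C9.

That leaves the energies. Unless something else is named, an energy here is a free energy (harmonic, 1 atm) at ωB97X-D/def2-SVP on geometries from B3LYP-D3(BJ)/def2-SVP in the gas phase, and a barrier is counted from the minimum at the reactant end of the path. In the calculation, keeping the structures of the saddle point and of the minima on both sides as B3LYP-D3(BJ)/def2-SVP gave them, the barrier in free energy (harmonic, 1 atm) above the minimum at the reactant end of the path in the gas phase is 31.0 kcal/mol at B3LYP-D3(BJ)/def2-SVP, 34.0 kcal/mol at PBE0-D3(BJ)/def2-SVP, 32.8 kcal/mol at PBE0-D3(BJ)/def2-TZVP, 34.2 kcal/mol at ωB97M-V/def2-TZVP and 36.2 kcal/mol at ωB97X-D/def2-SVP. What does a continuum around the molecule do to the climb? For the polar case, going from the gas phase to the SMD (solvation model based on density) continuum model of acetonitrile at B3LYP-D3(BJ)/def2-SVP, in electronic energy, moves the barrier, counted from the reactant at its lowest located minimum, by 0.8 kcal/mol, which counts as about the same. Past the saddle point, the chain is reached with a reaction energy of -3.3 kcal/mol in free energy (harmonic, 1 atm) between the minima at the two ends of the path at ωB97X-D/def2-SVP//B3LYP-D3(BJ)/def2-SVP in the gas phase.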